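`F[C:3][F:8].CC[C:7]#[C:6]Cl`

Start with the drawing. C3 is the carbene carbon and carries two fluorines, F8 among them. On the other partner, C7 bears the ethyl group and C6 bears the chlorine. The whole step as drawn: `F[C:3][F:8].CC[C:7]#[C:6]Cl>>CC[C:7]1=[C:6](Cl)[C@@:3]1(F)[F:8]`.

As drawn, from left to right, this step is an addition of a singlet carbene to an alkyne (a cyclopropene forms).

Bonds C3-C7 and C3-C6 form. C7-C6 is drawn triple on the left and double on the right.

What should a barrier look like from these structures alone? The forecaster reasoned that lone-pair donation from the two fluorines would stabilise the carbene and make it sluggish. It expected an alkyne to be a poorer partner than an alkene, with a higher barrier and a smaller release of energy. The ethyl group and the chlorine were expected to have a slight net effect on the barrier. For the energy of the whole step, the forecaster reasoned that the gain from the new sigma bonds would be offset by the lost pi bond and the carbene's stabilisation.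

Now the calculation. Barriers are counted from the separated molecules; unless something else is named they are given in electronic energy, in the gas phase, at ωB97M-V/def2-TZVP//B3LYP-D3(BJ)/def2-SVP.

How high is the climb? The calculation gives a barrier of 8.9 kcal/mol in electronic energy above the separated molecules at ωB97M-V/def2-TZVP//B3LYP-D3(BJ)/def2-SVP in the gas phase.

The blind forecast of 12.0 kcal/mol for the barrier in electronic energy above the separated molecules at ωB97M-V/def2-TZVP//B3LYP-D3(BJ)/def2-SVP in the gas phase came out 3.1 kcal/mol too high.

Next, the kind of energy, one term at a time. Zero-point energy is the vibrational energy that a molecule keeps even in its lowest vibrational state. With that term included, the saddle point stands at a barrier of 9.6 kcal/mol in electronic energy with zero-point energy above the separated molecules at ωB97M-V/def2-TZVP//B3LYP-D3(BJ)/def2-SVP in the gas phase. Going from electronic energy to electronic energy with zero-point energy at B3LYP-D3(BJ)/def2-SVP in the gas phase moves the barrier, counted from the separated molecules, by 0.7 kcal/mol, which counts as about the same.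

Enthalpy comes next, with a barrier of 9.2 kcal/mol in enthalpy above the separated molecules at ωB97M-V/def2-TZVP//B3LYP-D3(BJ)/def2-SVP in the gas phase.

The free energy is the next kind, and here the step has a barrier of 20.3 kcal/mol in free energy (harmonic, 1 atm) above the separated molecules at ωB97M-V/def2-TZVP//B3LYP-D3(BJ)/def2-SVP in the gas phase. Going from electronic energy to free energy (harmonic, 1 atm) at B3LYP-D3(BJ)/def2-SVP in the gas phase raises the barrier, counted from the separated molecules, by 11.4 kcal/mol.

Changing the standard state leads to a barrier of 18.4 kcal/mol in free energy (harmonic, 1 M) above the separated molecules at ωB97M-V/def2-TZVP//B3LYP-D3(BJ)/def2-SVP in the gas phase. The treatment of low modes then brings a barrier of 21.1 kcal/mol in free energy (low modes after Grimme, 1 atm) above the separated molecules at ωB97M-V/def2-TZVP//B3LYP-D3(BJ)/def2-SVP in the gas phase. With both changes in place, the figure to note is a barrier of 19.2 kcal/mol in free energy (low modes after Grimme, 1 M) above the separated molecules at ωB97M-V/def2-TZVP//B3LYP-D3(BJ)/def2-SVP in the gas phase.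

Now the same geometries under other methods. Keeping the structures of the saddle point and of the minima on both sides as B3LYP-D3(BJ)/def2-SVP gave them, the barrier in electronic energy above the separated molecules in the gas phase is 2.6 kcal/mol at B3LYP-D3(BJ)/def2-SVP, 4.9 kcal/mol at B3LYP/6-31G(d), 5.1 kcal/mol at B3LYP-D3(BJ)/def2-TZVP, 3.8 kcal/mol at PBE0-D3(BJ)/def2-TZVP and 8.9 kcal/mol at ωB97M-V/def2-TZVP.

Shift by shift, in electronic energy in the gas phase, the change from B3LYP-D3(BJ)/def2-SVP to B3LYP/6-31G(d)//B3LYP-D3(BJ)/def2-SVP raises the barrier, counted from the separated molecules, by 2.3 kcal/mol. Next, in electronic energy in the gas phase, the change from B3LYP-D3(BJ)/def2-SVP to B3LYP-D3(BJ)/def2-TZVP//B3LYP-D3(BJ)/def2-SVP raises the barrier, counted from the separated molecules, by 2.5 kcal/mol. Finally, in electronic energy in the gas phase, the change from B3LYP-D3(BJ)/def2-SVP to PBE0-D3(BJ)/def2-TZVP//B3LYP-D3(BJ)/def2-SVP raises the barrier, counted from the separated molecules, by 1.2 kcal/mol.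

The step leads to `CCC1=C(Cl)C1(F)F`.

The path has a -51.9 kcal/mol reaction energy in electronic energy between the minima at the two ends of the path at ωB97M-V/def2-TZVP//B3LYP-D3(BJ)/def2-SVP in the gas phase.

The geometry's method shows a -55.9 kcal/mol reaction energy in electronic energy between the minima at the two ends of the path at B3LYP-D3(BJ)/def2-SVP in the gas phase.

The separated species show a -54.7 kcal/mol reaction energy in electronic energy between the separate, relaxed molecules of the two sides at ωB97M-V/def2-TZVP//B3LYP-D3(BJ)/def2-SVP in the gas phase.

The blind forecast of -42.0 kcal/mol for the reaction energy in electronic energy between the separate, relaxed molecules of the two sides at ωB97M-V/def2-TZVP//B3LYP-D3(BJ)/def2-SVP in the gas phase came out 12.7 kcal/mol too high.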